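Notes to self on this azide. Start at the reactant end of the path, where every bond is still as drawn: `CC(C)(C)Oc1cc[c:2]([N:1]=[N+:6]=[N-:3])[n:8]c1`. The ring has six members, five carbons and one nitrogen, so this is a pyridine. The ring nitrogen is N8, and C2 is its neighbour. C2 carries the azide chain, three nitrogens in a row: N1 is bonded to C2, N6 stands in the middle with the formal plus charge, and N3 is the terminal atom with the formal minus charge. Further round the ring a tert-butoxy group hangs from a carbon through its oxygen, with one ring carbon between that carbon and N8.

Now the whole step as drawn, with the reacting atoms labelled: `CC(C)(C)Oc1cc[c:2]([N:1]=[N+:6]=[N-:3])[n:8]c1>>CC(C)(C)Oc1cc[c:2]2[n:1][n:6][n:3][n:8]2c1`. The step drawn here, read from left to right, is an azide-tetrazole ring closure.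

Read the right-hand side against the left. The terminal nitrogen N3 is now bonded to the ring nitrogen N8, and that is the one new bond: N8-N3 forms. It closes a ring of five atoms, C2, N1, N6, N3 and N8, which shares the atoms C2 and N8 with the six-membered ring. The formal charges drawn on N6 and N3 are gone on the right. No atom leaves, and the three chain nitrogens stay linked to one another. The tert-butoxy group is the same on both sides. A note on bond talk from here on: the bond orders are of Wiberg's kind, in the IAO basis. Two other bonds, C2-N1 and N6-N3, shift in bond order.

So what is open? How high is the climb from this reactant to the top of the path? Where along the stretch of bond change does the transition state lie? Does that change run in one stage or in several? Where is N8-N3 midway through its change? And how do the two ends of the path compare in energy?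

Energies come in here: what follows is electronic energy at B3LYP-D3(BJ)/def2-SVP in the gas phase wherever nothing else is named, with each barrier counted from the minimum at the reactant end of the path. The atoms to watch are the chain end N3 and the ring nitrogen N8. 24% into the stretch of the path in which the bonds change, the electronic energy at B3LYP-D3(BJ)/def2-SVP in the gas phase stands at 18.6 kcal/mol above the minimum at the reactant end of the path; N8-N3 is 2.23 Å long (bond order 0.22).

Next, the top of the climb. The transition state lies at 48% of the stretch of the path in which the bonds change, and judged by how far the bond changes have come, the transition state is early. In the calculation the saddle point stands at a barrier in electronic energy above the minimum at the reactant end of the path at B3LYP-D3(BJ)/def2-SVP in the gas phase that comes to 20.7 kcal/mol. Right beside it goes a barrier in electronic energy above the minimum at the reactant end of the path at ωB97M-V/def2-TZVP//B3LYP-D3(BJ)/def2-SVP in the gas phase that comes to 20.1 kcal/mol.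

And the number of stages? Along the path the bonds change in one stage.

Back to the new bond, and the place where its change is midway. N8-N3 is half changed at 60% of the stretch of the path in which the bonds change.

Then look again at the distance between the same two nitrogens, and at the energy there. 75% into the stretch of the path in which the bonds change, the electronic energy at B3LYP-D3(BJ)/def2-SVP in the gas phase stands at 16.2 kcal/mol above the minimum at the reactant end of the path; N8-N3 is 1.68 Å long (bond order 0.81). At 75% of that stretch the path is not yet at its end: the energy there lies 15.5 kcal/mol above the minimum at the product end of the path. The step carries a 0.7 kcal/mol reaction energy in electronic energy between the minima at the two ends of the path at B3LYP-D3(BJ)/def2-SVP in the gas phase. On the same geometries the more reliable ωB97M-V/def2-TZVP gives this step a reaction energy of -5.4 kcal/mol. In electronic energy the step is therefore downhill, not uphill.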